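`O=c1o[c:3](C(F)(F)F)[cH:4][cH:2][cH:5]1.C[C:8]#[CH:6]>>C[C:8]1=[CH:6][C@:3]2(C(F)(F)F)OC(=O)[C@H:5]1[CH:2]=[CH:4]2`

`O=c1o[c:3](-c2ccccc2)[cH:4][cH:2][cH:5]1.C[C:8]#[CH:6]>>C[C:8]1=[CH:6][C@:3]2(c3ccccc3)OC(=O)[C@H:5]1[CH:2]=[CH:4]2`

Read from left to right, both reactions drawn here are of one class: each is a Diels-Alder reaction of a 2-pyrone with an alkyne.

The one change between the two structures is the group on C3: the trifluoromethyl member carries a trifluoromethyl group there, and the phenyl member carries a phenyl ring. Everything else in the two drawings is alike. Each pyrone is a six-membered ring of five carbons and one oxygen, with a carbonyl group on a carbon next to that oxygen. The partner in both reactions is propyne, a three-carbon alkyne with a methyl group on one end of its triple bond and a hydrogen on the other. C8 is the alkyne carbon bearing the methyl group, and C6 is the one bearing the hydrogen. Two bonds form: C5-C8 and C3-C6. C5 is the ring carbon next to the carbonyl carbon, and C3 is the ring carbon next to the ring oxygen. No bond breaks as drawn. In the pyrone ring, C4-C3 and C5-C2 each drop to a single bond, and C2-C4 rises to a double bond. C8-C6 is drawn triple in propyne and double in the products. The changed group stands directly on C3, an atom that gains a bond. Each product is a bridged lactone in which three bridges join C3 and C5: the ester unit and two carbon-carbon double bonds.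

At 1.0 kcal/mol or less a gap counts as too close to call; either member's barrier starts from the separated molecules; both levels use one set of geometries, optimised at B3LYP-D3(BJ)/def2-SVP; the barriers are given in electronic energy, in the gas phase.

The trifluoromethyl member's barrier stands at 22.2 kcal/mol and the phenyl member's at 24.5 kcal/mol at M06-2X/def2-TZVP; between the two lies a gap of 2.3 kcal/mol, the trifluoromethyl member being the lower.

At ωB97M-V/def2-TZVP one finds a barrier of 22.1 kcal/mol for the trifluoromethyl member and of 23.7 kcal/mol for the phenyl member; between the two lies a gap of 1.6 kcal/mol, the trifluoromethyl member being the lower.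

The change from M06-2X/def2-TZVP to ωB97M-V/def2-TZVP moves the trifluoromethyl member's barrier by -0.1 kcal/mol and the phenyl member's by -0.8 kcal/mol; with its sign, as the phenyl member's barrier less the trifluoromethyl member's, the gap reads +2.3 kcal/mol and then +1.6 kcal/mol: a move of 0.7 kcal/mol.

For the 533 pairs counted in this class, which 315 reactions make up, the same change of level moves a barrier by 0.5 kcal/mol in the median and a pair's gap by 0.3 kcal/mol, sizes without sign; eight of ten gaps move by 0.6 kcal/mol or less; of the 319 pairs whose gap is called at M06-2X/def2-TZVP, the order at ωB97M-V/def2-TZVP is the same in 273, the reverse in none and too close to call in 46; this pair is among those counted.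

When a further pair of the class is taken up, the gap at ωB97M-V/def2-TZVP is usually found within 0.6 kcal/mol of the gap at M06-2X/def2-TZVP; against a gap's 0.3 kcal/mol, a barrier's own median move is 0.5 kcal/mol: more, but not twice as much; these numbers are on the change of level alone, not on how true either level is.

This pair's gap moves by 0.7 kcal/mol, beyond the allowance of 0.6 kcal/mol; the order of the two holds, with the trifluoromethyl member the lower at M06-2X/def2-TZVP as at ωB97M-V/def2-TZVP.

How often such an estimate holds was counted on some computed cases of the class; for further cases it may hold less often.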